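`C1C[N+:9]([O-:4])=[CH:7]C1.FC(F)(F)[N:5]=[CH2:2]`

I start with the bonds. I have to make C7-N5 and O4-C2, and the reaction as drawn is `C1C[N+:9]([O-:4])=[CH:7]C1.FC(F)(F)[N:5]=[CH2:2]>>FC(F)(F)[N:5]1[C@@H:7]2CCC[N:9]2[O:4][CH2:2]1`. As drawn, from left to right, this step is a 1,3-dipolar cycloaddition of a nitrone to an imine. Two bonds form and none breaks. C7-N9 drops to a single bond. N5-C2 drops to a single bond.

Now the partners, atom by atom. The nitrone `[O-:4][N+:9]1=[CH:7]CCC1` is a five-membered ring. N9 sits in that ring. N9 carries O4 and a double bond to C7. C7 bears one hydrogen. The other three ring atoms are methylene carbons. So the reacting ends on this side are C7 and O4, with N9 between them. The imine `[CH2:2]=[N:5]C(F)(F)F` is an open chain. N5 carries the trifluoromethyl group and a double bond to C2. C2 is a methylene end. So the reacting ends on that side are N5 and C2.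

I pair them as drawn. C7 goes to N5. O4 goes to C2. That closes a new ring through C7, N5, C2, O4 and N9. The product `FC(F)(F)[N:5]1[CH2:2][O:4][N:9]2CCC[C@H:7]21` has two five-membered rings, and they share C7-N9. N5 keeps its trifluoromethyl group. C2 is now a methylene between N5 and O4. C7 now carries N5, N9, one hydrogen and a ring carbon. The transition state is endo, with the trifluoromethyl group as the reference.

Before I walk the path, I fix my terms. Unless something else is named, an energy here is an electronic energy at B3LYP-D3(BJ)/def2-SVP in the gas phase, and a barrier is counted from the complex of the two partners. Charges are IAO charges and bond orders are Wiberg bond orders in the IAO basis. The path has a single stage.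

I watch C7-N5 and O4-C2. In the calculation, at 25% of the stretch of the path in which the bonds change the electronic energy at B3LYP-D3(BJ)/def2-SVP in the gas phase is 5.1 kcal/mol above the complex of the two partners, with C7-N5 at 2.49 Å (bond order 0.11), O4-C2 at 2.04 Å (0.30).

For C7-N5 and O4-C2, where does the transition state lie? The transition state comes at 52% of the stretch of the path in which the bonds change.

How high is the barrier to joining C7 to N5 and O4 to C2? The calculation gives a 9.5 kcal/mol barrier in electronic energy above the complex of the two partners at B3LYP-D3(BJ)/def2-SVP in the gas phase. Beside it stands a 9.2 kcal/mol barrier in electronic energy above the complex of the two partners at ωB97M-V/def2-TZVP//B3LYP-D3(BJ)/def2-SVP in the gas phase.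

How far have the new bonds C7-N5 and O4-C2 got at the transition state? The two forming bonds have made 46% of their change in bond order at the transition state, on average: by that measure (under 40% early, over 60% late) it is central; where it lies on the way, in per cent of the stretch, is another measure.

I go on with the same two pairs, C7 with N5 and O4 with C2. Next, at 76% of the stretch of the path in which the bonds change the electronic energy at B3LYP-D3(BJ)/def2-SVP in the gas phase is 4.9 kcal/mol above the complex of the two partners, with C7-N5 at 1.90 Å (bond order 0.60), O4-C2 at 1.51 Å (0.85). At 76% of that stretch the path is not yet at its end: the energy there lies 16.8 kcal/mol above the minimum at the product end of the path. The step comes out at a reaction energy of -11.9 kcal/mol in electronic energy between the minima at the two ends of the path at B3LYP-D3(BJ)/def2-SVP in the gas phase.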